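The bonds to be made in `C[C:3](=[O:8])[C:7](c1ccccn1)=[C:10]=[O:9].FC(F)(F)[CH:4]=[O:1]>>C[C:3]1=[C:7](c2ccccn2)[C:10](=[O:9])[O:1][C@H:4](C(F)(F)F)[O:8]1` are O8-C4 and C10-O1, and no bond is broken outright: every other change is a change of bond order within the reactants. The ketene `C[C:3](=[O:8])[C:7](=[C:10]=[O:9])c1ccccn1` carries a chain of four atoms, O8, C3, C7 and C10, in which O8 is doubly bonded to C3, C3 singly to C7, and C7 doubly to C10. C10 has a second double bond, to O9. C3 bears the methyl group and C7 bears the pyridyl ring. The aldehyde `[O:1]=[CH:4]C(F)(F)F` offers a unit of two atoms, C4 doubly bonded to O1, with a hydrogen and the trifluoromethyl group on C4. The ends of the chain are O8 and C10, and the ends of the short unit are C4 and O1. Joining end to end can pair them in two ways; the drawn way links O8 to C4 and C10 to O1, so each new bond joins an oxygen to a carbon. With O8 and C10 each taking a new single bond, the chain has to rearrange: O8-C3 drops to a single bond, C3-C7 rises to a double bond, and C7-C10 drops to a single bond. In the aldehyde part, C4-O1 drops to a single bond. The product `C[C:3]1=[C:7](c2ccccn2)[C:10](=[O:9])[O:1][C@H:4](C(F)(F)F)[O:8]1` has a ring of six atoms: O8, C3, C7, C10, O1 and C4. C4 is now joined to both ring oxygens and is a stereocentre as drawn, and C10 holds O9 as a carbonyl oxygen. The pyridine nitrogen takes no new bond, and no atom carries a formal charge on either side. All these changes belong to one step, and what remains to ask is the height of its barrier.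

Energies are electronic, at B3LYP-D3(BJ)/def2-SVP; the barrier is counted from the complex of the two partners; each number in a solvent rests on single points at the gas-phase geometries and is set against the gas phase; 0.5 kcal/mol or less counts as about the same. The calculation finds a barrier of 5.7 kcal/mol in the gas phase for this step. With the conductor-like model, acetonitrile raises the barrier by 0.8 kcal/mol; toluene raises it by 0.4 kcal/mol: the second counts as about the same as in the gas phase. With SMD, acetonitrile raises the barrier by 0.8 kcal/mol; toluene raises it by 0.6 kcal/mol. The conductor-like model and SMD lie within 0.5 kcal/mol of each other in the barrier, for each solvent. By charge is meant the IAO charge. The labelled atoms are O8 and C3 of the acetyl group, C7, C10 and O9 of the ketene unit, and C4 and O1 of the aldehyde group; at them O8-C4 and C10-O1 form, C3-C7 rises to a double bond, and O8-C3, C7-C10 and C4-O1 drop to single bonds. At the transition state the labelled atoms bear about as much charge, signs aside, as at the reactant end of the path. Take 100 steps computed alike whose labelled atoms bear about as much charge, signs aside, at the transition state: acetonitrile in the conductor-like model lowers the barrier in 46 of them, leaves it about the same in 36 and raises it in 18; this step is among the 18 with the higher barrier; in SMD acetonitrile raises this step's barrier.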